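`C=[CH:2][C:6](=[O:3])[NH:5][c:1]1c(F)c2c(c(/C=C/C3CCC(F)(F)CC3)[cH:4]1)OCC2`

The drawing opens with a cyclohexane ring carrying two fluorines on one carbon, and the ring carbon opposite holds an alkene. That alkene leads to a benzene ring fused to an oxygen-bearing ring. On the benzene ring, C4 carries a hydrogen and sits between the alkene-bearing carbon and C1, while a fluorine-bearing carbon stands on the other side of C1. From C1 the chain passes to N5, which bears H5 and joins C6, the carbonyl carbon holding O3 and the vinyl group that begins at C2. The moving part is the bond C6-N5. The motion is a turn about the bond from carbon to nitrogen of an N-aryl amide. Along this bond, the carbonyl group and its vinyl arm turn against N5, with its aryl ring and H5. The source of energies and structures is OrbMol v2, a neural network potential.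

The forecaster took the barrier to be almost wholly the loss of donation from the lone pair on N5 into the carbonyl group. The forecaster also reasoned that the aryl ring competed for that same lone pair, that the vinyl group made the carbonyl a poorer acceptor, and that the freed lone pair could conjugate with the ring at the saddle, all of which argued for a barrier below that of a simple alkyl amide. Against this, the forecaster pictured a starting form with the ring roughly coplanar with the amide, H5 pointing toward the ortho fluorine and the hydrogen on C4 nestled near O3, contacts that rotation would give up. The ring, mistaken for electron-poor although the oxygen para to N5 helps make it rather electron-rich, was judged a minor influence, and the alkenyl and difluorocyclohexyl groups were taken for spectators. The forecaster further reasoned that an isolated molecule lacked any surroundings to stabilise its polar ground state, which pulled the estimate down again. At the saddle, the forecaster pictured N5 pyramidalising, the axis stretching toward a single bond and the carbonyl bond to O3 tightening a little.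

The potential was built to copy ωB97M-V/def2-TZVPD. The calculated path joins one minimum to another through a saddle point. Counting starts at the first minimum, with gas-phase electronic energy. The path crosses a 15.1 kcal/mol barrier. The path began from a single initial conformer. For the barrier the guess was 16.5 kcal/mol, 1.4 kcal/mol too high. The end minus the start is 0.4 kcal/mol, too little to call one the lower. The torsions around the axis give the course of the turn. At the outset C1 stands on the side of O3, and at the finish H5 does. The torsion O3-C6-N5-H5 reads 57° at the top, against about 180° at the outset and about 0° at the finish. The dihedral angle O3-C6-N5-C1 reads -65° at the top, against about 0° at the outset and about -175° at the finish. At the top C1 and H5 straddle the carbonyl plane and lean toward O3. Only one of the two paths over the top was computed. The bond lengths at C6 and the angles at N5 complete the geometry. C6-N5 is 1.37 Å at the outset, 1.46 Å at the top and 1.37 Å at the finish. For the axis at the saddle point the guess stood at 1.44 Å, 0.02 Å too short. The angle sum at N5 goes from 360° at the outset to about 330° at the top and to 359° at the finish. C6-O3 goes from 1.21 Å at the outset to 1.20 Å at the top and to 1.22 Å at the finish, and C6-C2 goes from 1.49 Å through 1.48 Å at the top to 1.49 Å. N5-C1 turns as well on the way, and the twist about N5-C1 (zero when flat) moves from about 65° through about 50° at the top to about 65°. The guess that the ring would start roughly coplanar with the amide did not hold for this conformer.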